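The forecaster saw the structures, the bonds that change, the level, the medium and what was asked, and it saw none of the calculated numbers. The drawing was this: `[CH2:7]=[N+:2]=[N-:9].C[C:8](C)=[CH:5]Oc1ccccc1>>C[C:8]1(C)[N:9]=[N:2][CH2:7][C@H:5]1Oc1ccccc1`.

The step drawn here, read from left to right, is a 1,3-dipolar cycloaddition of a diazo compound to an alkene.

Partner A is `[CH2:7]=[N+:2]=[N-:9]`, which bears N2, C7 and N9, and partner B is `C[C:8](C)=[CH:5]Oc1ccccc1`, which bears C5 and C8.

In the drawing, C7 is the carbon end of the diazo unit, N9 is its terminal nitrogen and N2 stands between them. C5 carries the phenoxy group through its oxygen, and C8 carries two methyl groups. The bonds C7-C5 and N9-C8 form, while C7-N2 and C5-C8 each drop to a single bond. Partner A brings three atoms to the new ring and partner B brings two, so the product is a five-membered ring of C7, N2, N9, C8 and C5. The phenoxy group stays on C5 and both methyl groups stay on C8.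

The forecaster reasoned that C7 would act as a nucleophilic carbon. It expected the oxygen on C5 to push density onto C8, which would leave C5 as the accepting carbon. The forecaster judged both partners to be electron-rich, so the frontier orbitals should match poorly in either direction. The two methyl groups on C8 and the phenoxy group on C5 should also make the approach harder. The addition should therefore be sluggish, and the forecaster guessed a figure for the barrier above the complex of the two partners.

The forecaster expected C7-C5 to be the shorter contact at the transition state, with the nucleophilic carbon meeting the accepting carbon. It expected N9-C8 to stay long, kept back by the methyl groups and by the electron-rich character of C8. The forecaster pictured both partners as only partly bent toward the product. The forecaster concluded that the transition state would be central.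

Now the calculation, starting with the energy. The setting, unless another is named: electronic energy, B3LYP-D3(BJ)/def2-TZVP//B3LYP-D3(BJ)/def2-SVP, the gas phase, with a barrier measured from the complex of the two partners. The path runs in one stage, over a saddle point with a single imaginary frequency of 489i cm-1.

With the saddle point and the minima on both sides kept as optimised at B3LYP-D3(BJ)/def2-SVP, the barrier in electronic energy above the complex of the two partners in the gas phase comes to 22.6 kcal/mol at B3LYP-D3(BJ)/def2-SVP, 21.0 kcal/mol at B3LYP-D3(BJ)/6-31G(d), 23.9 kcal/mol at ωB97M-V/def2-TZVP, 26.2 kcal/mol at ωB97X-D/def2-TZVP and 23.4 kcal/mol at B3LYP-D3(BJ)/def2-TZVP. The blind forecast of 21.0 kcal/mol for the barrier in electronic energy above the complex of the two partners at B3LYP-D3(BJ)/def2-TZVP//B3LYP-D3(BJ)/def2-SVP in the gas phase lies 2.4 kcal/mol under the calculated value.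

Past the saddle point lies a reaction energy of -23.4 kcal/mol between the minima at the two ends of the path, in electronic energy at B3LYP-D3(BJ)/def2-TZVP//B3LYP-D3(BJ)/def2-SVP in the gas phase.

What does the climb cost each partner? The 19.8 kcal/mol of electronic energy to distort partner A, the 10.4 kcal/mol of electronic energy to distort partner B and the electronic interaction energy of -14.0 kcal/mol between them add up to the barrier of 16.2 kcal/mol in electronic energy above the separated molecules at B3LYP-D3(BJ)/def2-SVP in the gas phase. The depth of the complex is no sharp number here: in a double-zeta basis close partners borrow each other's basis functions, and that lowers both the complex and the transition state by a few kcal/mol against the separated molecules. The electronic distortion energy of partner B at B3LYP-D3(BJ)/def2-SVP in the gas phase, 10.4 kcal/mol, is smaller than that of partner A, 19.8 kcal/mol.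

Next comes the medium around the molecules. Going from the gas phase to the SMD (solvation model based on density) continuum model of acetonitrile at B3LYP-D3(BJ)/def2-SVP, in electronic energy, moves the barrier, counted from the separated molecules, by 0.0 kcal/mol: the two values count as about the same.

Now the geometry of the two new bonds. In the product the calculation has C7-C5 measuring 1.53 Å at the product end of the path and N9-C8 measuring 1.50 Å. The optimised saddle point has C7-C5 measuring 2.21 Å at the transition state. The forecast of 2.20 Å for C7-C5 is 0.01 Å shorter than the calculated value and counts as a hit. The other forming bond comes to N9-C8 measuring 2.32 Å. The forecast of 2.65 Å for N9-C8 is 0.33 Å longer than the calculated value.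

The motion across the saddle point is shared out between the two contacts: C7-C5 makes up 64% of the stretching of the two forming bonds in the imaginary mode, and N9-C8 makes up 36% of the stretching of the two forming bonds in the imaginary mode.

Bond orders are Wiberg bond orders in the IAO basis and charges are IAO charges, at B3LYP-D3(BJ)/def2-SVP. How far have the bonds come at the saddle point? The two new contacts carry a bond order of 0.35 for C7-C5 at the transition state and a bond order of 0.27 for N9-C8. Among the bonds of the starting molecules, the calculation has a bond order of 1.31 for C7-N2, a bond order of 1.52 for C5-C8 and a bond order of 2.27 for N2-N9. Charge passes between the molecules as well: partner A has given up 0.07 e of charge at the transition state, and partner B has taken up 0.07 e of charge at the transition state.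

C7-C5 stands at 36% of its change in bond order at the transition state, and N9-C8 stands at 28% of its change in bond order. The two forming bonds have made 32% of their change in bond order on average. The blind forecast that the transition state would be central does not hold: this is an early transition state. This step's reaction energy is better taken from ωB97M-V/def2-TZVP, which on the same geometries gives -34.2 kcal/mol.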